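The forecaster could see the structures, the bonds that change, the level and the medium, and it could see no number of the calculation. The reaction as drawn is `CO[C:4]([C:3](C)=[CH2:6])=[CH2:7].c1coc([CH:8]=[O:5])n1>>CO[C:4]1=[C:3](C)[CH2:6][C@@H:8](c2ncco2)[O:5][CH2:7]1`. As drawn, from left to right, this step is a hetero-Diels-Alder reaction of a diene with a heterodienophile. Partner A is `[CH2:6]=[C:3](C)[C:4](=[CH2:7])OC`, which bears C3, C4, C6 and C7, and partner B is `[O:5]=[CH:8]c1ncco1`, which bears O5 and C8. A methoxy group stands on C4 and a methyl group on C3, and C8 carries a five-membered ring that holds oxygen and nitrogen. Two bonds form, C6-C8 and C7-O5, and they close a ring of six atoms in the drawn product. C3-C4 rises to a double bond, and C6-C3, C4-C7 and C8-O5 each drop to a single bond.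

The forecaster reasoned that the methoxy and methyl groups made partner A electron rich. It reasoned that the ring on C8 made partner B a reasonably good electrophile. The forecaster expected the methoxy group to push electron density most strongly onto C7. It reasoned that joining C7 to C8 would be the most natural orientation. The forecaster judged that the drawn orientation would cost activation energy through a mismatch of the two ends. It reasoned that bringing two molecules together would add a further penalty. The forecaster inferred its free-energy barrier from these costs. It expected the carbon-carbon bond to be the more advanced of the two forming bonds because a carbonyl carbon was the electrophile. The mismatch should make the two bonds less unequal, the forecaster thought. It pictured both bonds between separated and bonded, and it concluded that the transition state would be central.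

The optimised transition state has C6-C8 at 1.99 Å at the transition state; the forecast of 2.10 Å for C6-C8 was 0.11 Å too long, which counts as a hit. The second new bond appears as C7-O5 at 2.03 Å; the forecast of 2.30 Å for C7-O5 was 0.27 Å too long. For comparison, the finished ring has C6-C8 at 1.53 Å at the product end of the path and C7-O5 at 1.41 Å.

Lengths alone leave open how far the electrons have moved. Charges are IAO charges and bond orders are Wiberg bond orders in the IAO basis, at B3LYP-D3(BJ)/def2-SVP. The saddle point carries C6-C8 with a bond order of 0.50 at the transition state and C7-O5 with a bond order of 0.37. Within partner A the calculation finds C3-C4 with a bond order of 1.33, C6-C3 with a bond order of 1.35 and C4-C7 with a bond order of 1.41, and the carbonyl group of partner B has C8-O5 with a bond order of 1.39. C6-C8 stands at 50% of its change in bond order, and C7-O5 stands at 38% of its change in bond order. The two forming bonds have made 44% of their change in bond order on average, with a synchronicity of 0.86 at the transition state. The blind forecast that the transition state would be central holds: this is a central transition state. Along the path the bonds change in one stage.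

What passes between the partners comes next. Partner A has given up 0.29 e of charge at the transition state, and partner B has taken up 0.29 e of charge at the transition state. The frontier orbitals of the separate partners give a matching account of the two directions: the gap from the HOMO of partner B to the LUMO of partner A at B3LYP-D3(BJ)/def2-SVP, 7.1 eV, is larger than the gap from the HOMO of partner A to the LUMO of partner B at B3LYP-D3(BJ)/def2-SVP, 3.7 eV.

The energies remain. For these, the level is B3LYP-D3(BJ)/def2-TZVP//B3LYP-D3(BJ)/def2-SVP in the gas phase, the energies are given in free energy (harmonic, 1 atm) and a barrier is counted from the separated molecules, unless something else is named. The electronic distortion energy of partner B at B3LYP-D3(BJ)/def2-SVP in the gas phase, 15.1 kcal/mol, is smaller than that of partner A, 26.8 kcal/mol. Beside these stands an electronic interaction energy of -22.9 kcal/mol between the two distorted partners at the transition state at B3LYP-D3(BJ)/def2-SVP in the gas phase. Between the two sides of the step the calculation places a reaction energy of 1.3 kcal/mol in free energy (harmonic, 1 atm) between the separate, relaxed molecules of the two sides at B3LYP-D3(BJ)/def2-TZVP//B3LYP-D3(BJ)/def2-SVP in the gas phase. The climb itself first appears as a barrier of 18.9 kcal/mol in electronic energy above the separated molecules at B3LYP-D3(BJ)/def2-SVP in the gas phase. The final figure is a barrier of 36.8 kcal/mol in free energy (harmonic, 1 atm) above the separated molecules at B3LYP-D3(BJ)/def2-TZVP//B3LYP-D3(BJ)/def2-SVP in the gas phase. The blind forecast of 31.0 kcal/mol for the barrier in free energy (harmonic, 1 atm) above the separated molecules at B3LYP-D3(BJ)/def2-TZVP//B3LYP-D3(BJ)/def2-SVP in the gas phase was 5.8 kcal/mol too low. For steps of this kind the more reliable ωB97M-V/def2-TZVP puts the reaction energy about 8 kcal/mol lower than B3LYP-D3(BJ)/def2-TZVP does, which would make it about -7 kcal/mol in free energy for this step. In free energy the step is therefore downhill, not uphill.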